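How high is the barrier of this step, and what does "the barrier" mean when one saddle point can carry several numbers?

Let us start with the drawing, before any energy: `Br[c:1]1[cH:9][cH:8]o[cH:2]1.O=C1C=CC(=O)[CH:5]=[C:6]1Br>>O=C1C=CC(=O)[C@H:5]2[C@H:8]3O[C@H:2]([C:1](Br)=[CH:9]3)[C@@:6]12Br`. In the five-membered ring, C2 and C8 both sit next to the ring oxygen. C2 also has C1 as a neighbour, and C1 carries a bromine. In the six-membered ring, C5 and C6 are joined by a double bond. C6 carries a bromine and C5 a hydrogen, and each of the two has a carbonyl carbon beside it.

Now read across the arrow. C8-C5 and C2-C6 form as new bonds. C5-C6, C8-C9 and C1-C2 each drop to a single bond, and C9-C1 rises to a double bond.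

As drawn, from left to right, this step is a Diels-Alder reaction.

From the structures alone, the forecaster reasoned that the bromine on C6 would help the addition electronically. It also expected C6 to add to the barrier, since this carbon must become quaternary. It expected the bromine on C1 to weaken the pairing slightly. The forecaster reasoned that the stabilisation given up by the furan ring would roughly offset the gain of two sigma bonds for two pi bonds. It expected the step to end mildly downhill.

Now for the number itself, which means little until we agree on what is being quoted. To keep things straight, unless something else is named, barriers are counted from the separated molecules and given in electronic energy, in the gas phase, at ωB97M-V/def2-TZVP//B3LYP-D3(BJ)/def2-SVP. The exo transition state has a barrier of 17.8 kcal/mol above the separated molecules, in electronic energy at ωB97M-V/def2-TZVP//B3LYP-D3(BJ)/def2-SVP in the gas phase.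

The blind forecast of 17.0 kcal/mol for the barrier in electronic energy above the separated molecules at ωB97M-V/def2-TZVP//B3LYP-D3(BJ)/def2-SVP in the gas phase lies 0.8 kcal/mol under the calculated value and counts as a hit.

You can now ask what the choice of method does to that figure. With the geometries held fixed, the barrier in electronic energy above the separated molecules in the gas phase, always with the saddle point and the minima on both sides as optimised at B3LYP-D3(BJ)/def2-SVP, comes to 14.0 kcal/mol at B3LYP-D3(BJ)/def2-SVP, 18.2 kcal/mol at B3LYP-D3(BJ)/def2-TZVP, 15.4 kcal/mol at M06-2X/6-31G(d), 18.9 kcal/mol at M06-2X/def2-TZVP and 17.8 kcal/mol at ωB97M-V/def2-TZVP. Against the geometry's own level, going from B3LYP-D3(BJ)/def2-SVP to B3LYP-D3(BJ)/def2-TZVP//B3LYP-D3(BJ)/def2-SVP, in electronic energy in the gas phase, raises the barrier, counted from the separated molecules, by 4.2 kcal/mol. Next, going from B3LYP-D3(BJ)/def2-SVP to M06-2X/6-31G(d)//B3LYP-D3(BJ)/def2-SVP, in electronic energy in the gas phase, raises the barrier, counted from the separated molecules, by 1.4 kcal/mol. And going from B3LYP-D3(BJ)/def2-SVP to M06-2X/def2-TZVP//B3LYP-D3(BJ)/def2-SVP, in electronic energy in the gas phase, raises the barrier, counted from the separated molecules, by 4.9 kcal/mol.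

Finally, where does the step lead?

The step has a reaction energy that comes to -6.1 kcal/mol between the minima at the two ends of the path, in electronic energy at ωB97M-V/def2-TZVP//B3LYP-D3(BJ)/def2-SVP in the gas phase. The same path shows a reaction energy that comes to 1.4 kcal/mol between the minima at the two ends of the path, in electronic energy at B3LYP-D3(BJ)/def2-SVP in the gas phase. The two sides also have a reaction energy that comes to -13.3 kcal/mol between the separate, relaxed molecules of the two sides, in electronic energy at ωB97M-V/def2-TZVP//B3LYP-D3(BJ)/def2-SVP in the gas phase.

The blind forecast of -9.0 kcal/mol for the reaction energy in electronic energy between the separate, relaxed molecules of the two sides at ωB97M-V/def2-TZVP//B3LYP-D3(BJ)/def2-SVP in the gas phase lies 4.3 kcal/mol over the calculated value.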